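How high is the barrier when an amide turns about its carbon-nitrogen bond? Start with compound P, `c1cc(ccc1)N1C([C@@]2(C(c3ccccc3)([C@@:7]2([CH3:5])[C:4]([N:6]([CH2:1]C)[CH2:2]C)=[O:3])c2ccccc2)C(C)=N1)=O`. Here C4 carries O3, N6 and C7. C7 is a cyclopropane carbon bearing the methyl C5, and N6 carries a pair of ethyl groups through C1 and C2. The cyclopropane ring also holds a carbon with a pair of phenyl groups and the spiro carbon of a pyrazolone ring. Both energies and geometries were produced by OrbMol v2, a neural network potential. Next comes compound Q, `[C:14]([CH2:12][N:13]([CH2:11][C@@H]1CS[C@H](N1C(c1ccccc1)=O)c1ccccc1)[C:10]([C:8](C)([CH3:9])C)=[O:15])(O)=[O:16]`. C10 carries O15, N13 and C8, the central carbon of a tertiary butyl group with C9 among its methyls. N13 carries C11, a methylene on a thiazolidine ring with phenyl and benzoyl groups, and C12, a methylene leading to the carboxylic acid carbon C14, which holds O16. Each shows a rotation around the bond from carbon to nitrogen of a tertiary amide. At the moving bond, both drawings have a carbonyl carbon and a nitrogen carrying a pair of methylene carbons. They part at the neighbours: C7 sits in a cyclopropane ring where C8 heads a tertiary butyl group, and the ethyl groups of compound P are alike where the arms of compound Q are unlike.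

Take compound P first. At the outset C2 of compound P stands on the side of O3, and at the finish C1 does. At the top C2 and C1 of compound P straddle the carbonyl plane and lean toward O3. At the outset C4-N6 of compound P is 1.36 Å, at the top 1.44 Å, at the finish 1.37 Å. The sum of the three bond angles at N6 of compound P goes from 360° at the outset to about 340° at the top and to 356° at the finish. A turn about N6-C2 of compound P comes with the motion, and C4-C7 of compound P turns as well on the way. The scale is gas-phase electronic energy, from the starting form. The path over the top takes a climb of 20.8 kcal/mol to the saddle point for compound P. Each barrier comes from one starting conformer only. The second minimum of compound P sits 4.6 kcal/mol above the first, which leaves a barrier of 16.2 kcal/mol for the way back of compound P. The potential aims to copy ωB97M-V in def2-TZVPD.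

Now compound Q. The side of O15 of compound Q is held by C12 at the outset and by C11 at the finish. At the top both groups on N13 of compound Q lean toward O15, one on each face of the carbonyl plane. C10-N13 of compound Q goes from 1.37 Å at the outset to 1.44 Å at the top and to 1.38 Å at the finish. The total of the bond angles around N13 of compound Q goes from 359° at the outset to about 350° at the top and to 360° at the finish. A turn about C8-C10 of compound Q comes with the motion, and a turn about C12-C14 of compound Q comes with the motion. This path passes through a saddle point 14.7 kcal/mol above the start for compound Q. One saddle point was located for each molecule, and others may exist. The second minimum of compound Q sits 1.9 kcal/mol above the first, which leaves a return barrier of compound Q of 12.8 kcal/mol.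

Compound Q passes over a barrier 6.1 kcal/mol lower than that of compound P. Compound P carries the pyrazolone ring and its phenyl groups, compound Q the thiazolidine ring with its benzoyl group and the acid. The molecules differ in more than the groups beside the axis.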